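Look first at what hangs on the reacting atoms of `C/[C:7](O)=[N:4]\[C:5](O)=[N:2]\N`. C7 carries a methyl group and a hydroxyl group and is double-bonded to N4. C5 carries the second hydroxyl group, is single-bonded to N4 and is double-bonded to N2. N2 bears an amino group. You have a chain of four atoms, N2, C5, N4, C7, with a double bond at each end.

What has to happen to reach `C[C:7]1(O)[N:2](N)[C:5](O)=[N:4]1`? A new bond C7-N2 forms and joins the two ends of the chain. C7-N4 drops to a single bond, C5-N4 rises to a double bond, and C5-N2 drops to a single bond. The product is a ring of four atoms as drawn, and its saturated carbon keeps the methyl and the hydroxyl group.

What would you expect from the structures alone? The forecaster reasoned that joining the ends of such a chain should be costly, since the ends would have to twist away from the arrangement that lets them conjugate. It reasoned that the open chain should be stabilised by its hydroxyl and amino groups more than the small ring would be. The forecaster thought that the lone pair on N2 could soften the barrier somewhat. The forecaster concluded that the closed ring should lie above the open chain in energy, so the transition state was expected to look like the product. The forecaster argued that only one bond forms and that the shift of the double bonds would belong to the same motion, so the path should run without an intermediate.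

Now walk along the path with me. Two conventions come before anything else. For the energies, barriers are counted from the minimum at the reactant end of the path; unless something else is named they are given in electronic energy, in the gas phase, at B3LYP-D3(BJ)/def2-SVP. For the bonds, by bond order is meant the Wiberg bond order in the IAO basis, by charge the IAO charge.

Which bond do you watch? Keep your eye on C7-N2, the one contact that closes the ring. Near the top of the profile, at 51% of the stretch of the path in which the bonds change the electronic energy at B3LYP-D3(BJ)/def2-SVP in the gas phase is 32.2 kcal/mol above the minimum at the reactant end of the path, with C7-N2 at 1.99 Å (bond order 0.40). Where does the saddle point itself sit? In the calculation, the transition state comes at 55% of the stretch of the path in which the bonds change. As to its position: the blind forecast that the transition state would be late does not hold: judged by how far the bond changes have come, the transition state is central.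

How high is the climb? The path's own profile yields a 32.2 kcal/mol barrier in electronic energy above the minimum at the reactant end of the path at B3LYP-D3(BJ)/def2-SVP in the gas phase. A single-point energy on the same geometries puts beside it a 29.3 kcal/mol barrier in electronic energy above the minimum at the reactant end of the path at ωB97M-V/def2-TZVP//B3LYP-D3(BJ)/def2-SVP in the gas phase. Regarding the height, the blind forecast of 42.0 kcal/mol for the barrier in electronic energy above the minimum at the reactant end of the path at B3LYP-D3(BJ)/def2-SVP in the gas phase lies 9.8 kcal/mol over the calculated value.

Go on past the top and look at the same contact again, now on the product side. There, at 75% of the stretch of the path in which the bonds change the electronic energy at B3LYP-D3(BJ)/def2-SVP in the gas phase is 30.1 kcal/mol above the minimum at the reactant end of the path, with C7-N2 at 1.76 Å (bond order 0.64).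

One question is left: does the path pause anywhere between the two ends? The blind forecast that the path would run in one stage holds: the path has a single stage.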